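The chloro member: `COc1ccc([C:2]2=[CH:6][C@H:3]3[O:9][C:7](=O)[C@:1]2(Cl)[CH:10]=[CH:8]3)cc1>>O=[C:7]=[O:9].COc1ccc(-[c:2]2[c:1](Cl)[cH:10][cH:8][cH:3][cH:6]2)cc1`

The fluoro member: `COc1ccc([C:2]2=[CH:6][C@@H:3]3[O:9][C:7](=O)[C@@:1]2(F)[CH:10]=[CH:8]3)cc1>>O=[C:7]=[O:9].COc1ccc(-[c:2]2[c:1](F)[cH:10][cH:8][cH:3][cH:6]2)cc1`

The pair shown is made of two reactions of a single class: from left to right as drawn, a retro-Diels-Alder loss of carbon dioxide from the bicyclic adduct of a 2-pyrone and an alkyne each time.

The chloro member and the fluoro member share one bicyclic lactone skeleton on the left-hand side. The bridgehead carbons C1 and C3 are joined by three bridges: the alkene carbons C2 and C6, the alkene carbons C10 and C8, and the ester unit of carbonyl carbon C7 and ring oxygen O9, with C7 bonded to C1 and O9 bonded to C3. A para-methoxyphenyl group is bonded to C2. The right-hand side of each reaction holds two molecules: carbon dioxide, made of C7, O9 and the carbonyl oxygen, and a biaryl whose new benzene ring consists of C1, C2, C6, C3, C8 and C10. Two bonds break, C1-C7 and C3-O9, and no bond forms between atoms that are unconnected on the left-hand side. In the carbon dioxide, O9-C7 rises to a double bond. In the new ring, C1-C10, C1-C2, C8-C3 and C3-C6 gain double-bond character, and the drawn double bonds C10-C8 and C2-C6 become bonds of the benzene ring. The one changed group is the halogen on C1: chlorine in the chloro member, fluorine in the fluoro member. On the left-hand side it is bonded to C1, an atom of the breaking C1-C7 bond. On the right-hand side it stands on the ring carbon C1, next to C2, the carbon that bears the methoxyphenyl ring.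

Either member's reaction energy is a difference between the separate, relaxed molecules of the two sides: right-hand side less left-hand side; a difference of 1.0 kcal/mol or less is too close to call; above that, the lower reaction energy is the more negative or less positive one; what is compared throughout is the reaction energy at B3LYP-D3(BJ)/def2-SVP in the gas phase; structures are not part of the comparison: reactants and products are those of B3LYP-D3(BJ)/def2-SVP, and so are the harmonic frequencies; zero-point correction means adding, for each molecule, the energy that its harmonic vibrations keep at absolute zero.

In electronic energy, -51.1 kcal/mol is computed as the reaction energy of the chloro member, -50.0 kcal/mol as that of the fluoro member; the difference comes to 1.1 kcal/mol, and the lower value belongs to the chloro member.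

Taken in the zero-point-corrected energy, the reaction energy is -52.7 kcal/mol in the chloro member's case and -51.7 kcal/mol in the fluoro member's; neither is named as the lower, since 1.0 kcal/mol is too close to call.

Run the fluoro member's reaction forwards and the chloro member's backwards, on paper: the energy of that exchange is the fluoro member's reaction energy less the chloro member's.

From electronic energy to the zero-point-corrected energy, -1.6 kcal/mol is the shift of the chloro member's reaction energy and -1.7 kcal/mol that of the fluoro member's; that takes the difference from +1.1 kcal/mol to +1.0 kcal/mol: a change of 0.1 kcal/mol.

From 245 reactions of this class 326 pairs were formed and counted: a pair's difference changes by a median of 0.1 kcal/mol, against 1.8 kcal/mol for a reaction energy alone, both as sizes; in eight pairs out of ten the change is 0.2 kcal/mol or less; for the 247 pairs that can be ranked in electronic energy, the ranking in the zero-point-corrected energy is the same in 240, reversed in none and too close to call in 7; that count includes this pair.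

Given a further pair from this class, the difference in electronic energy serves as the estimate in the zero-point-corrected energy, to within 0.2 kcal/mol eight times out of ten; the lower member stays the lower in 240 of 247 pairs that can be ranked; the 0.1 kcal/mol of a difference compares with 1.8 kcal/mol for a reaction energy on its own: at least double; the accuracy of the harmonic treatment is not what these counts test.

This pair's own difference changes by 0.1 kcal/mol between the two settings, within the rule's 0.2 kcal/mol; and a ranking is possible in electronic energy (the chloro member lower) but not in the zero-point-corrected energy.

How often such an estimate holds was counted on some computed cases of the class; for further cases it may hold less often.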